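`O=c1o[cH:5][c:7](C(F)(F)F)[cH:6][cH:1]1.c1coc([C:8]#[CH:4])n1>>O=C1O[C@@H:5]2[C:7](C(F)(F)F)=[CH:6][C@H:1]1[CH:4]=[C:8]2c1ncco1`

`O=c1o[cH:5][c:7](C(F)(F)F)[cH:6][cH:1]1.CC(C)(C)[C:8]#[CH:4]>>CC(C)(C)[C:8]1=[CH:4][C@H:1]2C(=O)O[C@@H:5]1[C:7](C(F)(F)F)=[CH:6]2`

One class holds both reactions shown: taken from left to right as drawn, either one is a Diels-Alder reaction of a 2-pyrone with an alkyne.

In the oxazol-2-yl member and in the tert-butyl member alike, the left-hand side holds the same pyrone: a six-membered ring of one oxygen and five carbons, with a carbonyl carbon next to the ring oxygen, hydrogen on C1, C5 and C6, and a trifluoromethyl group on C7. Beside it stands a terminal alkyne, whose triple bond joins C4, which bears hydrogen, to C8. Each right-hand side is a single molecule, a bicyclic lactone in which a six-membered carbocycle carries a bridge of one oxygen and one carbonyl carbon. For both members, the right-hand side has two bonds that the left-hand side lacks, C1-C4 and C5-C8, and no bond between two atoms is gone. C4-C8 is a triple bond on the left-hand side and a double bond on the right-hand side. C1-C6 and C5-C7 drop to single bonds, and C6-C7 rises to a double bond. The one group changed is the substituent on C8: an oxazol-2-yl ring, bonded through its carbon between oxygen and nitrogen, in the oxazol-2-yl member, and a tert-butyl group, bonded through its quaternary carbon, in the tert-butyl member. On the left-hand side this group sits directly on C8, an end of the triple bond. On the right-hand side it sits on that same atom, where C8 carries the new bond to C5 and the double bond to C4.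

Lower means further towards the negative; at 1.0 kcal/mol or less apart, two reaction energies are too close to call; right-hand side less left-hand side, taken between the separate, relaxed molecules of the two sides: that is either member's reaction energy; structures are not part of the comparison: reactants and products are those of B3LYP-D3(BJ)/def2-SVP, and so are the harmonic frequencies; only the kind of energy changes; level and medium stay B3LYP-D3(BJ)/def2-SVP and the gas phase; in the zero-point-corrected energy each molecule's electronic energy is raised by the zero-point energy of its harmonic vibrations.

Taken in electronic energy, the reaction energy is -44.7 kcal/mol in the oxazol-2-yl member's case and -40.3 kcal/mol in the tert-butyl member's: the oxazol-2-yl member is lower in reaction energy by 4.4 kcal/mol.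

In the zero-point-corrected energy the oxazol-2-yl member shows a reaction energy of -40.3 kcal/mol, the tert-butyl member one of -35.8 kcal/mol, so that the oxazol-2-yl member lies 4.5 kcal/mol lower.

The tert-butyl member's reaction energy less the oxazol-2-yl member's equals the energy of an exchange on paper, in which the tert-butyl member's reaction runs forwards and the oxazol-2-yl member's backwards.

The oxazol-2-yl member's reaction energy shifts by +4.4 kcal/mol between electronic energy and the zero-point-corrected energy; the tert-butyl member's shifts by +4.5 kcal/mol; the difference was +4.4 kcal/mol and becomes +4.5 kcal/mol: a change of 0.1 kcal/mol.

The count for this class covers 550 pairs built from 320 reactions: a pair's difference changes by a median of 0.2 kcal/mol, against 4.2 kcal/mol for a reaction energy alone, both as sizes; in eight pairs out of ten the change is 0.6 kcal/mol or less; of 430 pairs with a lower member in electronic energy, that member is still the lower in the zero-point-corrected energy in 407, the other one in none, and the call is too close in 23; this pair is one of the pairs counted for the class.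

On a further pair from this class, no correction is applied: the difference in electronic energy is taken over in the zero-point-corrected energy, and eight times out of ten that misses by 0.6 kcal/mol or less; in 407 of the 430 ranked pairs the lower member stays the same; a difference changes by 0.2 kcal/mol in the median, a reaction energy on its own shifts by 4.2 kcal/mol: at least twice as much; whether the harmonic treatment is right in itself, these counts do not say.

Held against that rule, this pair's difference changes by 0.1 kcal/mol, within the rule's 0.6 kcal/mol; in electronic energy as in the zero-point-corrected energy, the lower reaction energy belongs to the oxazol-2-yl member.

How often such an estimate holds was counted on some computed cases of the class; for further cases it may hold less often.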